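Question: how does the barrier of the ring closure `C=[C:8]=[N:2]/[C:3](C)=[CH:9]/N>>C=[C:8]1[N:2]=[C:3](C)[CH:9]1N` move when the level of theory is changed on fixed geometries?

Answer: the bonds change in a ring of four reacting atoms at the saddle point, made up of C8, N2, C3 and C9. In the reactant `C=[C:8]=[N:2]/[C:3](C)=[CH:9]/N` these atoms stand in an open chain. C8 is the central carbon of the cumulated end and is doubly bonded to N2; N2 is singly bonded to C3, which bears a methyl group; C3 is doubly bonded to C9, which bears the amino group. In the product `C=[C:8]1[N:2]=[C:3](C)[CH:9]1N` the chain is closed. The bond C9-C8 forms. The bond C3-C9 drops to a single bond, C3-N2 rises to a double bond, and N2-C8 drops to a single bond. The methylene group on C8 stays doubly bonded to it on both sides of the step.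

The saddle point and the two minima next to it were optimised at B3LYP-D3(BJ)/def2-SVP in the gas phase; every other level is a single point on those geometries. A word on conventions comes before any energy: unless something else is named, an energy here is an electronic energy at B3LYP-D3(BJ)/def2-SVP in the gas phase, and a barrier is counted from the minimum at the reactant end of the path.

What remains open is this: how high is the barrier, and what does each change of level do to it?

The shifts come before the barriers, starting with the level that keeps the basis set of the optimisation. For this saddle point, going from B3LYP-D3(BJ)/def2-SVP to B3LYP/def2-SVP//B3LYP-D3(BJ)/def2-SVP, in electronic energy in the gas phase, moves the barrier, counted from the minimum at the reactant end of the path, by 0.3 kcal/mol, which counts as about the same. Next in the sequence, going from B3LYP-D3(BJ)/def2-SVP to M06-2X/def2-TZVP//B3LYP-D3(BJ)/def2-SVP, in electronic energy in the gas phase, moves the barrier, counted from the minimum at the reactant end of the path, by 0.1 kcal/mol, which counts as about the same. For the remaining level, going from B3LYP-D3(BJ)/def2-SVP to ωB97M-V/def2-TZVP//B3LYP-D3(BJ)/def2-SVP, in electronic energy in the gas phase, lowers the barrier, counted from the minimum at the reactant end of the path, by 2.5 kcal/mol.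

Now the barriers themselves, in the same sequence of levels. The geometry's own level yields a 31.1 kcal/mol barrier in electronic energy above the minimum at the reactant end of the path at B3LYP-D3(BJ)/def2-SVP in the gas phase. The single points then give a 31.3 kcal/mol barrier in electronic energy above the minimum at the reactant end of the path at B3LYP/def2-SVP//B3LYP-D3(BJ)/def2-SVP in the gas phase. After that stands a 30.9 kcal/mol barrier in electronic energy above the minimum at the reactant end of the path at M06-2X/def2-TZVP//B3LYP-D3(BJ)/def2-SVP in the gas phase. The series closes with a 28.6 kcal/mol barrier in electronic energy above the minimum at the reactant end of the path at ωB97M-V/def2-TZVP//B3LYP-D3(BJ)/def2-SVP in the gas phase.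

How do the two ends of the path compare in energy? The calculation finds a reaction energy of 4.2 kcal/mol in electronic energy between the minima at the two ends of the path at B3LYP-D3(BJ)/def2-SVP in the gas phase. The next level has a reaction energy of 4.2 kcal/mol in electronic energy between the minima at the two ends of the path at B3LYP/def2-SVP//B3LYP-D3(BJ)/def2-SVP in the gas phase. Then comes a reaction energy of 0.7 kcal/mol in electronic energy between the minima at the two ends of the path at M06-2X/def2-TZVP//B3LYP-D3(BJ)/def2-SVP in the gas phase. The list ends with a reaction energy of -2.9 kcal/mol in electronic energy between the minima at the two ends of the path at ωB97M-V/def2-TZVP//B3LYP-D3(BJ)/def2-SVP in the gas phase.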